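`CC(C)[C:8]#[N+:2][O-:5].CC(C)[C:9]#[CH:4]`

An isopropyl group sits on C8, and C8 is triply bonded to N2, which carries a formal positive charge and holds O5 with a formal negative charge. In the partner, C9 bears another isopropyl group and is triply bonded to C4, which bears hydrogen. The step as drawn is `CC(C)[C:8]#[N+:2][O-:5].CC(C)[C:9]#[CH:4]>>CC(C)[c:8]1[n:2][o:5][c:9](C(C)C)[cH:4]1`. The step drawn here, read from left to right, is a 1,3-dipolar cycloaddition of a nitrile oxide to an alkyne.

Which bonds must form? C8-C4 forms and O5-C9 forms, so the reacting atoms close a ring of five atoms. The product keeps an isopropyl group on C8 and another on C9, with hydrogen on C4.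

What would one expect from these structures alone? The forecaster assumed that neither partner was activated electronically. It expected a barrier somewhat above that of activated alkynes. The forecaster reasoned that two pi bonds would give way to two new sigma bonds and that the new ring would gain stabilization. The reaction energy should then be negative.

How high is the barrier? Energies are given in electronic energy at ωB97M-V/def2-TZVP//B3LYP-D3(BJ)/def2-SVP in the gas phase and a barrier is counted from the separated molecules, unless something else is named. The calculation gives a 13.7 kcal/mol barrier at ωB97M-V/def2-TZVP//B3LYP-D3(BJ)/def2-SVP in the gas phase, in electronic energy, above the separated molecules. The blind forecast of 15.0 kcal/mol for the barrier in electronic energy above the separated molecules at ωB97M-V/def2-TZVP//B3LYP-D3(BJ)/def2-SVP in the gas phase came out 1.3 kcal/mol too high, which counts as a hit.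

What happens when the kind of energy changes at the same saddle point? With zero-point energy the value is a 14.2 kcal/mol barrier at ωB97M-V/def2-TZVP//B3LYP-D3(BJ)/def2-SVP in the gas phase, in electronic energy with zero-point energy, above the separated molecules. Enthalpy brings a 13.9 kcal/mol barrier at ωB97M-V/def2-TZVP//B3LYP-D3(BJ)/def2-SVP in the gas phase, in enthalpy, above the separated molecules. Free energy comes next, with a 26.5 kcal/mol barrier at ωB97M-V/def2-TZVP//B3LYP-D3(BJ)/def2-SVP in the gas phase, in free energy (harmonic, 1 atm), above the separated molecules. A different treatment of the low modes gives a 27.3 kcal/mol barrier at ωB97M-V/def2-TZVP//B3LYP-D3(BJ)/def2-SVP in the gas phase, in free energy (low modes after Grimme, 1 atm), above the separated molecules. The standard state of a free energy for a dissolved species fixes its concentration, where that of a gas fixes its pressure. On that reference, the calculation reaches a 24.6 kcal/mol barrier at ωB97M-V/def2-TZVP//B3LYP-D3(BJ)/def2-SVP in the gas phase, in free energy (harmonic, 1 M), above the separated molecules. Its low-mode partner is a 25.4 kcal/mol barrier at ωB97M-V/def2-TZVP//B3LYP-D3(BJ)/def2-SVP in the gas phase, in free energy (low modes after Grimme, 1 M), above the separated molecules.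

What do other levels make of the same geometries? With the saddle point and the minima on both sides kept as optimised at B3LYP-D3(BJ)/def2-SVP, the barrier in electronic energy above the separated molecules in the gas phase comes to 9.0 kcal/mol at B3LYP-D3(BJ)/def2-SVP, 7.5 kcal/mol at B3LYP-D3(BJ)/6-31G(d), 11.7 kcal/mol at PBE0-D3(BJ)/def2-TZVP and 13.7 kcal/mol at ωB97M-V/def2-TZVP. Starting from the level of the geometries themselves, going from B3LYP-D3(BJ)/def2-SVP to B3LYP-D3(BJ)/6-31G(d)//B3LYP-D3(BJ)/def2-SVP, in electronic energy in the gas phase, lowers the barrier, counted from the separated molecules, by 1.5 kcal/mol. From that same starting point, going from B3LYP-D3(BJ)/def2-SVP to PBE0-D3(BJ)/def2-TZVP//B3LYP-D3(BJ)/def2-SVP, in electronic energy in the gas phase, raises the barrier, counted from the separated molecules, by 2.7 kcal/mol.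

Last comes the surrounding medium. The barrier, counted from the separated molecules, rises by 1.2 kcal/mol on the way from the gas phase into a conductor-like polarizable continuum model of toluene, at B3LYP-D3(BJ)/def2-SVP, in electronic energy. Changing the model, the barrier, counted from the separated molecules, rises by 1.8 kcal/mol on the way from the gas phase into the SMD (solvation model based on density) continuum model of toluene, at B3LYP-D3(BJ)/def2-SVP, in electronic energy. With a second solvent, the barrier, counted from the separated molecules, rises by 2.1 kcal/mol on the way from the gas phase into a conductor-like polarizable continuum model of acetonitrile, at B3LYP-D3(BJ)/def2-SVP, in electronic energy. And with its other model, the barrier, counted from the separated molecules, rises by 2.1 kcal/mol on the way from the gas phase into the SMD (solvation model based on density) continuum model of acetonitrile, at B3LYP-D3(BJ)/def2-SVP, in electronic energy.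

Where does the step lead? The path ends with a -80.0 kcal/mol reaction energy at ωB97M-V/def2-TZVP//B3LYP-D3(BJ)/def2-SVP in the gas phase, in electronic energy, between the minima at the two ends of the path. The geometries' own level gives a -76.1 kcal/mol reaction energy at B3LYP-D3(BJ)/def2-SVP in the gas phase, in electronic energy, between the minima at the two ends of the path. The step also shows a -85.4 kcal/mol reaction energy at ωB97M-V/def2-TZVP//B3LYP-D3(BJ)/def2-SVP in the gas phase, in electronic energy, between the separate, relaxed molecules of the two sides. The blind forecast of -60.0 kcal/mol for the reaction energy in electronic energy between the separate, relaxed molecules of the two sides at ωB97M-V/def2-TZVP//B3LYP-D3(BJ)/def2-SVP in the gas phase came out 25.4 kcal/mol too high.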